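On seeing `Clc1ccc([NH2+:8][BH3-:6])cc1.COC[CH:9]=[O:5]>>Clc1ccc([NH:8][BH2:6])cc1.COC[CH2:9][OH:5]`, the forecaster pictured H6 passing from B6 to C9 and H8 passing from N8 to O5 in one cyclic arrangement. The step drawn here, read from left to right, is a transfer of two hydrogens from an amine borane to a carbonyl group. Partner A is `[BH3-:6][NH2+:8]c1ccc(Cl)cc1`, which bears H8, H6, B6 and N8, and partner B is `COC[CH:9]=[O:5]`, which bears O5 and C9. In the drawing, N8 carries the para-chlorophenyl ring, and C9 is the aldehyde carbon, with a methoxymethyl group beside it. The bonds H8-O5 and H6-C9 form, and H8-N8 and B6-H6 break.

The forecaster reasoned that the aryl ring would make H8-N8 more acidic and the transfer of H8 easier. It also expected the ring to stiffen B6-H6 slightly. The forecaster judged that C9 should stay reasonably electrophilic. It reasoned that a well-organised cycle and a strongly exergonic step would both ease the climb to the saddle point. The forecaster expected B6-H6 to be appreciably stretched and H6-C9 to be still long at that point. It reasoned that the exergonic drive would pull the saddle point forward. It argued that the double transfer and the rehybridising carbon should push it back toward the centre. The forecaster concluded that the transition state should be central.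

The calculation locates a saddle point with a single imaginary frequency of 652i cm-1. Energies enter here, and unless something else is named, an energy here is a free energy (low modes after Grimme, 1 atm) at ωB97M-V/def2-TZVP on geometries from B3LYP-D3(BJ)/def2-SVP in the gas phase and a barrier is counted from the complex of the two partners. The barrier in free energy (low modes after Grimme, 1 atm) above the complex of the two partners in the gas phase, always with the saddle point and the minima on both sides as optimised at B3LYP-D3(BJ)/def2-SVP, comes to 8.2 kcal/mol at B3LYP-D3(BJ)/def2-SVP, 12.2 kcal/mol at B3LYP/6-31G(d), 10.2 kcal/mol at B3LYP-D3(BJ)/def2-TZVP, 12.0 kcal/mol at ωB97X-D/def2-TZVP and 12.9 kcal/mol at ωB97M-V/def2-TZVP. The blind forecast of 22.0 kcal/mol for the barrier in free energy (low modes after Grimme, 1 atm) above the complex of the two partners at ωB97M-V/def2-TZVP//B3LYP-D3(BJ)/def2-SVP in the gas phase lies 9.1 kcal/mol over the calculated value. For the step as a whole, the calculation gives a reaction energy that comes to -21.1 kcal/mol in free energy (low modes after Grimme, 1 atm) between the minima at the two ends of the path at ωB97M-V/def2-TZVP//B3LYP-D3(BJ)/def2-SVP in the gas phase.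

The geometry comes next, beginning at boron. The bond that carries H6 starts with a B6-H6 distance of 1.23 Å at the reactant end of the path and reaches a B6-H6 distance of 1.35 Å at the transition state. The forecast of 1.38 Å for B6-H6 is 0.03 Å longer than the calculated value and counts as a hit. At the carbon end, the optimised structure has an H6-C9 distance of 1.41 Å, on the way to an H6-C9 distance of 1.10 Å at the product end of the path. The blind forecast of 1.45 Å for H6-C9 at the transition state is 0.04 Å longer than the calculated value and counts as a hit. For H8, the saddle point has an H8-N8 distance of 1.13 Å and an H8-O5 distance of 1.40 Å.

What of the electrons and the cost of reaching this geometry? Here by bond order is meant the Wiberg bond order in the IAO basis, by charge the IAO charge, at B3LYP-D3(BJ)/def2-SVP. Partner A has given up 0.26 e of charge at the transition state, and partner B has taken up 0.26 e of charge at the transition state. On boron, the calculation sets B6 with a charge of -0.34 e at the reactant end of the path beside B6 with a charge of -0.17 e at the transition state. On the carbonyl oxygen, it sets O5 with a charge of -0.41 e at the reactant end of the path beside O5 with a charge of -0.55 e at the transition state. The electronic distortion energy of partner B at B3LYP-D3(BJ)/def2-SVP in the gas phase, 12.9 kcal/mol, is smaller than that of partner A, 17.1 kcal/mol. Against these stands an electronic interaction energy of -34.9 kcal/mol between the two distorted partners at the transition state at B3LYP-D3(BJ)/def2-SVP in the gas phase.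

How far has each bond come at the saddle point? Along the path the bonds change in one stage. The two bonds of H6 show B6-H6 with a bond order of 0.54 at the transition state and H6-C9 with a bond order of 0.40. The two bonds of H8 show H8-N8 with a bond order of 0.62 and H8-O5 with a bond order of 0.27. B6-H6 has covered 45% of the way to its product bond order, and H6-C9 has covered 42% of the way to its product bond order. For H8, H8-N8 has covered 26% of the way to its product bond order, and H8-O5 has covered 26% of the way to its product bond order. On average the four forming and breaking bonds stand at 35% of their change in bond order. The blind forecast that the transition state would be central does not hold: the saddle point is early.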